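`C[C:1]#[N+:3][CH2-:2].CC/[CH:4]=[N:9]/C`

Two bonds have to be made here, C1-C4 and C2-N9, and as a synthetic chemist I start by finding those four atoms on the drawing. No bond breaks outright as drawn, but C4-N9 drops to a single bond. The reaction as drawn is `C[C:1]#[N+:3][CH2-:2].CC/[CH:4]=[N:9]/C>>CC[C@@H:4]1[C:1](C)=[N:3][CH2:2][N:9]1C`.

The step drawn here, read from left to right, is a 1,3-dipolar cycloaddition of a nitrile ylide to an imine.

On the left stands the ylide, `C[C:1]#[N+:3][CH2-:2]`. C1 carries a methyl group and is joined to N3, and N3 is joined to the methylene end, C2. As drawn, N3 bears the plus charge and C2 the minus charge. Next to it stands the imine, `CC/[CH:4]=[N:9]/C`, where C4 carries an ethyl group and N9 carries a methyl group. So the two outer carbons of the ylide, C1 and C2, have to reach the two ends of the imine's double bond, C4 and N9.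

The product is a five-membered ring. Going around it, C1 is doubly bonded to N3, N3 is joined to C2, C2 is joined to N9, N9 is joined to C4, and C4 is joined back to C1. Every atom of both reactants stays in the product, and each of the three side groups stays on the atom that carried it. The drawing gives the product one stereocentre, C4.

Two things are open, and I take them up along the path: where the transition state sits, and how the two new bonds keep time with each other.

Now the calculation. What follows is electronic energy at B3LYP-D3(BJ)/def2-SVP in the gas phase, with each barrier counted from the complex of the two partners, wherever nothing else is named. Also, by bond order is meant the Wiberg bond order in the IAO basis, by charge the IAO charge.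

Starting from the reactant end, I read the gap between C1 and C4 and the gap between C2 and N9. At 25% of the stretch of the path in which the bonds change, the electronic energy at B3LYP-D3(BJ)/def2-SVP in the gas phase is 8.0 kcal/mol above the complex of the two partners, with C1-C4 at 2.49 Å (bond order 0.14), C2-N9 at 2.62 Å (0.10).

Where does the transition state lie? The transition state comes at 43% of the stretch of the path in which the bonds change. The climb to it comes out as a barrier of 9.8 kcal/mol at B3LYP-D3(BJ)/def2-SVP in the gas phase, in electronic energy, above the complex of the two partners; beside that stands a barrier of 10.8 kcal/mol at ωB97M-V/def2-TZVP//B3LYP-D3(BJ)/def2-SVP in the gas phase, in electronic energy, above the complex of the two partners.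

How far have the bond changes come at that point? Judged by how far the bond changes have come at the transition state, 25% on average (under 40% early, over 60% late), the transition state is early; the per cent of the stretch says where it lies on the way, which is another measure.

Do C1-C4 and C2-N9 change together or one after the other? Along the path C1-C4 and C2-N9 change together. Bond by bond, C1-C4 has made half of its change by 58% of the stretch of the path in which the bonds change, and C2-N9 has made half of its change by 60% of that stretch. The path has a single stage.

Now read C1-C4 and C2-N9 again. At 76% of the stretch of the path in which the bonds change, the electronic energy at B3LYP-D3(BJ)/def2-SVP in the gas phase is 11.1 kcal/mol below the complex of the two partners, with C1-C4 at 1.94 Å (bond order 0.74), C2-N9 at 1.88 Å (0.74).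

From the point at 76% of that stretch the energy has 44.8 kcal/mol yet to fall to the minimum at the product end of the path. For the whole step the calculation gives a -55.9 kcal/mol reaction energy at B3LYP-D3(BJ)/def2-SVP in the gas phase, in electronic energy, between the minima at the two ends of the path. This step's reaction energy is better taken from ωB97M-V/def2-TZVP, which on the same geometries gives -63.0 kcal/mol.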